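Two bonds have to be made in `C/[N+:7]([CH2-:6])=[CH:8]\C#N.C1[CH:1]=[CH:4]1>>C[N:7]1[CH2:6][C@H:4]2C[C@H:1]2[C@H:8]1C#N`: C8-C1 and C6-C4. Each of them joins an end of the open-chain reactant `[CH2-]/[N+](C)=C/C#N` to an alkene carbon of the ring reactant `[CH:4]1=[CH:1]C1`. Nothing is drawn as breaking outright: C1-C4, the double bond of the ring, drops to a single bond, and so does N7-C8.

The open-chain reactant offers three atoms in a row to the step. C6 is a methylene end, drawn with a formal negative charge and joined to N7. N7 stands in the middle, carries a methyl group and bears the formal positive charge. C8 is the other end, joined to N7 by a double bond as drawn, and it carries one hydrogen and the cyano group.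

The ring reactant is cyclopropene: C1 and C4 are its two alkene carbons, each with one hydrogen, and the third ring atom is a methylene carbon that takes no part in any of the bonds named here.

Reading round the product `C[N:7]1[CH2:6][C@H:4]2C[C@H:1]2[C@H:8]1C#N` gives a five-membered ring of N7, C6, C4, C1 and C8. The three-membered ring remains in it, so the product holds two rings that share C1 and C4. N7 keeps its methyl group, C8 keeps its cyano group, and C6 is now a ring methylene. The product is drawn with no formal charges, and C1, C4 and C8 are drawn as stereocentres, each with one hydrogen.

The step passes through one saddle point, and its shape is endo. How high is the barrier to it?

Energies are electronic, at B3LYP-D3(BJ)/def2-SVP; the barrier is counted from the complex of the two partners; each number in a solvent rests on single points at the gas-phase geometries and is set against the gas phase; 0.5 kcal/mol or less counts as about the same. This step carries a barrier of 1.0 kcal/mol in the gas phase. In the conductor-like model acetonitrile raises the barrier by 0.8 kcal/mol and toluene raises it by 0.4 kcal/mol: the second counts as about the same as in the gas phase. In SMD acetonitrile raises the barrier by 0.9 kcal/mol and toluene raises it by 0.5 kcal/mol: the second counts as about the same as in the gas phase. For each solvent the two continuum models, the conductor-like one and SMD, give barriers within 0.5 kcal/mol of each other. By charge is meant the IAO charge. The labelled atoms are C6 and C8, the two ends of the open-chain reactant, N7 between them, and C1 and C4, the alkene carbons of the ring reactant; at these atoms C8-C1 and C6-C4 form and C1-C4 drops to a single bond, as does N7-C8. The labelled atoms bear about as much charge, whatever its sign, at the transition state as at the reactant end of the path. Take 100 steps computed alike whose labelled atoms bear about as much charge, signs aside, at the transition state: acetonitrile in the conductor-like model lowers the barrier in 51 of them, leaves it about the same in 33 and raises it in 16; this step is among the 16 with the higher barrier; in SMD acetonitrile raises this step's barrier.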